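Notes to self on the split of `C[N:6]1[C:2](=O)[CH2:7][C@H:3]1C=O`. Start with what sits where. N6 carries a methyl group and C2 carries the ring's carbonyl oxygen. N6 and C2 are neighbours, which makes this part of the ring an amide. C7 is a bare methylene with two hydrogens on it and nothing else. C3 carries one hydrogen and the formyl group, and it is drawn as a stereocentre. The drawn ring has four members. Going round it, the atoms run N6, C2, C7, C3 and back to N6.

Two ring bonds break, C7-C2 and C3-N6, and they lie opposite each other in the ring. The other two ring bonds stay: C7-C3 rises to a double bond and N6-C2 rises to a double bond. So the ring falls into two fragments. N6 and C2 leave with the methyl group and the oxygen as `CN=C=O`, and C3 and C7 leave with the formyl group as `[CH2:7]=[CH:3]C=O`. The stereocentre at C3 is gone there. The step drawn here, read from left to right, is a [2+2] cycloreversion of a beta-lactam to an alkene and an isocyanate.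

Now the expectations of a forecaster who had the structures and no numbers. The forecaster assumed that no intermediate would form, so one saddle point should carry the ring over to the two fragments. The forecaster reasoned that breaking two ring bonds at once would be costly. It expected the opening of the ring and the two new pi systems to offset this only partly, because the new pi bonds would be built late. The forecaster argued that the two cleavages would be out of step. It reasoned that the formyl group on C3 could stabilise negative character at C3 as C3-N6 lengthened. It reasoned too that the amide nitrogen would pass its lone pair into the developing carbon-nitrogen double bond. Stretching C7-C2 ahead of that would put charge or radical character on the unsubstituted C7 and on the carbonyl carbon, and the forecaster judged that less favourable. So C3-N6 should lengthen ahead of C7-C2, and C7-C2 should rupture behind it in the same stage. The forecaster thought that the two fragments would be stabilised only once both pi systems stood. The transition state should therefore be central.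

On to the calculation. The level is B3LYP-D3(BJ)/def2-SVP in the gas phase and the energies are given in electronic energy, unless something else is named; a barrier is counted from the minimum at the reactant end of the path. The bond orders are of Wiberg's kind, in the IAO basis and the charges are IAO charges. Two things to watch on the way from the ring to the fragments: the energy, and the two ring bonds that have to break. Take them near the start of the stretch where the changes happen. 2% into the stretch of the path in which the bonds change, the electronic energy at B3LYP-D3(BJ)/def2-SVP in the gas phase stands at 20.3 kcal/mol above the minimum at the reactant end of the path; C7-C2 is 1.53 Å long (bond order 0.93), C3-N6 is 1.63 Å long (0.86).

Next comes the top of the path. Where does the transition state lie on this stretch? The transition state lies at 66% of the stretch of the path in which the bonds change. The blind forecast that the transition state would be central does not hold: judged by how far the bond changes have come, the transition state is late. And how high is that top? The calculation gives a barrier of 53.6 kcal/mol in electronic energy above the minimum at the reactant end of the path at B3LYP-D3(BJ)/def2-SVP in the gas phase. Beside it stands a barrier of 57.7 kcal/mol in electronic energy above the minimum at the reactant end of the path at ωB97M-V/def2-TZVP//B3LYP-D3(BJ)/def2-SVP in the gas phase. The blind forecast of 43.0 kcal/mol for the barrier in electronic energy above the minimum at the reactant end of the path at B3LYP-D3(BJ)/def2-SVP in the gas phase was 10.6 kcal/mol too low.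

Then the two breaking bonds against each other. Each has its own midpoint on the stretch, so compare those. C3-N6 reaches half of its change at 42% of the stretch of the path in which the bonds change, and C7-C2 reaches half of its change at 70% of that stretch. At the transition state, C3-N6 is further along than C7-C2. Concerning the sequence, the blind forecast that C3-N6 would change before C7-C2 along the path holds: along the path C7-C2 lags behind C3-N6. Is there a resting place between the two cleavages, an intermediate on the way? The forecast that the path would run in one stage holds: the path runs in one stage.

One more look at the two ring bonds, now on the far side of the top, with the energy beside them. 75% into the stretch of the path in which the bonds change, the electronic energy at B3LYP-D3(BJ)/def2-SVP in the gas phase stands at 51.9 kcal/mol above the minimum at the reactant end of the path; C7-C2 is 1.93 Å long (bond order 0.36), C3-N6 is 2.40 Å long (0.08). At 75% of that stretch the path is not yet at its end: the energy there lies 43.5 kcal/mol above the minimum at the product end of the path. The step carries an 8.4 kcal/mol reaction energy in electronic energy between the minima at the two ends of the path at B3LYP-D3(BJ)/def2-SVP in the gas phase.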